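`CO[CH:4]=[C:3]=O.COC(=O)OC[CH:1]=[O:9]>>COC(=O)OC[C@@H:1]1[C@H:4](OC)[C:3](=O)[O:9]1`

`O=[C:3]=[CH:4]F.COC(=O)OC[CH:1]=[O:9]>>COC(=O)OC[C@@H:1]1[C@H:4](F)[C:3](=O)[O:9]1`

One class holds both reactions shown: taken from left to right as drawn, either one is a [2+2] cycloaddition of a ketene with a carbonyl compound to a beta-lactone.

One group separates the two reactions: the methoxy member has a methoxy group on C4, and the fluoro member has a fluoro group on C4. The left-hand side of each member holds two separate molecules. One is the ketene, in which C4 carries the varied group and a hydrogen and is double-bonded to C3, and C3 is double-bonded to its oxygen. The other is an aldehyde, the same in both members, with C1 double-bonded to O9 and a methylene group on C1 that is linked through an oxygen to a methyl carbonate. The right-hand side of each member is one molecule, a beta-lactone with a four-membered ring. The same two bonds form in both members: C4-C1 and C3-O9. The ring consists of C1, C4, C3 and O9. C4-C3 drops to a single bond, and C1-O9 drops to a single bond. The varied group stands directly on C4 on both sides, and C4 is one of the atoms whose bonds change. On the left-hand side C4 belongs to the ketene; on the right-hand side it is a ring atom bonded to C1 and C3.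

One definition serves both members: right-hand side less left-hand side, taken between the separate, relaxed molecules of the two sides; what is compared throughout is the reaction energy at B3LYP-D3(BJ)/def2-SVP in the gas phase; lower means more negative or less positive, and a lower member is named only where the two differ by more than 1.0 kcal/mol; reactants and products keep the structures optimised at B3LYP-D3(BJ)/def2-SVP, where their harmonic frequencies are computed as well; in the free energies the temperature is 298.15 K and each molecule is an ideal gas at 1 atm; a product that is one molecule has less free motion than the two reactants had, and only the free energy counts that loss of entropy.

The methoxy member's reaction energy in electronic energy amounts to -42.8 kcal/mol, the fluoro member's to -44.8 kcal/mol: the fluoro member is lower in reaction energy by 2.0 kcal/mol.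

The methoxy member has a reaction energy of -24.8 kcal/mol in free energy, the fluoro member one of -27.1 kcal/mol; the fluoro member's reaction energy is the lower of the two, by 2.3 kcal/mol.

Run the fluoro member's reaction forwards and the methoxy member's backwards, on paper: the energy of that exchange is the fluoro member's reaction energy less the methoxy member's.

The methoxy member's reaction energy shifts by +18.0 kcal/mol between electronic energy and free energy; the fluoro member's shifts by +17.7 kcal/mol; that takes the difference from -2.0 kcal/mol to -2.3 kcal/mol: a change of 0.3 kcal/mol.

The count for this class covers 461 pairs built from 357 reactions: 0.3 kcal/mol is the median size of a difference's change, 18.1 kcal/mol that of a reaction energy's shift; in eight pairs out of ten the change is 0.7 kcal/mol or less; of 393 pairs with a lower member in electronic energy, that member is still the lower in free energy in 378, the other one in none, and the call is too close in 15; this pair is part of that count.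

On a further pair from this class, take the difference in free energy to be its value in electronic energy: within 0.7 kcal/mol of that value eight times out of ten; the lower member stays the lower in 378 of 393 pairs that can be ranked; for a single reaction energy the median shift is 18.1 kcal/mol, two times the difference's 0.3 kcal/mol or more; whether the harmonic treatment is right in itself, these counts do not say.

In this pair the difference changes by 0.3 kcal/mol, within the rule's 0.7 kcal/mol; the ranking is the same both times: the fluoro member lies lower in electronic energy and in free energy.

How often such an estimate holds was counted on some computed cases of the class; for further cases it may hold less often.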